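Which bonds have to be made and broken in `O=[C:3]=[C:1](OC(F)(F)F)OC(F)(F)F.FC(F)(F)[C:8]#[CH:7]>>O=[C:3]1[C:1](OC(F)(F)F)(OC(F)(F)F)[C:8](C(F)(F)F)=[CH:7]1`, and what stands at the reacting atoms on each side?

As drawn, from left to right, this step is a [2+2] cycloaddition of a ketene with an alkyne to a cyclobutenone.

C1-C8 and C3-C7 have to be made, and these two bonds are the ones that form. None of the drawn bonds breaks outright. C1-C3, a double bond in the ketene, drops to a single bond. C7-C8, the triple bond of the alkyne, drops to a double bond.

On the left stand two separate molecules. In the ketene, C3 is the central carbon, doubly bonded to oxygen on one side and to C1 on the other. C1 is the terminal carbon and carries two trifluoromethoxy groups, each bound through its oxygen. In the alkyne, C7 is the terminal carbon and bears one hydrogen, while C8 bears a trifluoromethyl group.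

On the right stands a single molecule, a ketone with a ring of four carbon atoms. C3 is its carbonyl carbon. C1 has four single bonds, two of them to ring carbons and two to the oxygens of the trifluoromethoxy groups, and it bears no hydrogen. The end of the alkyne with the trifluoromethyl group is the one joined to C1, and the end with the hydrogen is the one joined to the carbonyl carbon. The ring double bond therefore has the trifluoromethyl group at C8, next to C1, and the hydrogen at C7, next to C3.

Each reaction energy is taken between the separate, relaxed molecules of the two sides; the comparison is of electronic energies in the gas phase; the two levels differ in how the energy is computed, not in the structures: the geometries are those of B3LYP-D3(BJ)/def2-SVP.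

From B3LYP-D3(BJ)/def2-SVP to ωB97M-V/def2-TZVP this step's reaction energy goes from -60.6 kcal/mol to -58.5 kcal/mol, a shift of +2.1 kcal/mol.

Within the class, over 108 counted steps, the median shift is +2.4 kcal/mol and eight of ten fall between +0.3 kcal/mol and +3.7 kcal/mol; this step is among those counted and lies inside that span.

With a further step of this class in hand, add 2.4 kcal/mol to the value at B3LYP-D3(BJ)/def2-SVP, and the result estimates that step's reaction energy at ωB97M-V/def2-TZVP; 2.1 kcal/mol is the margin, as far as that span reaches from the median; the margin tells how well the one level can stand in for the other in this class, not how accurate either is; the margin, 2.1 kcal/mol, is more than half of the median's 2.4 kcal/mol: the rule tells which way the reaction energy shifts rather than by how much.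

On this step: -60.6 kcal/mol plus 2.4 kcal/mol gives -58.2 kcal/mol; the calculation at ωB97M-V/def2-TZVP has -58.5 kcal/mol, a gap of 0.3 kcal/mol, inside the margin; taken over unchanged, the value at B3LYP-D3(BJ)/def2-SVP would lie 2.1 kcal/mol from the one at ωB97M-V/def2-TZVP.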